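The bonds to be made in `C[c:2]1[n:6][cH:7][cH:8][n:1][n:11]1.FC(F)(F)[CH:5]=[CH2:3]>>C[C@@:2]12[N:6]=[CH:7][C@@H:8]([N:1]=[N:11]1)[C@H:5](C(F)(F)F)[CH2:3]2` are C2-C3 and C8-C5, and no bond has to be broken outright; every other change is a change of bond order. One reactant is a six-membered ring that runs C2, N6, C7, C8, N1, N11 and back to C2. Three of its atoms are nitrogen: N1 and N11 are neighbours, and N6 stands apart from them, between C2 and C7. C2 carries the methyl group and lies between N6 and N11, while C7 and C8 each carry one hydrogen. C2 and C8 stand opposite each other across the ring, so these two ring atoms can both bond to the alkene. The other reactant is a three-carbon alkene: C3 is its methylene end, and C5 carries one hydrogen and the trifluoromethyl group. As drawn, the methylene end joins the methyl-bearing C2, and the trifluoromethyl-bearing C5 joins C8. The product holds every atom of both reactants, no fragment is lost, and no structure bears a formal charge. With both new bonds in place, C2 and C8 are the bridgeheads of a bicyclic product. Three bridges link them: C3 and C5, N11 and N1, and N6 and C7. Each bridge has two atoms, so each ring of the product has six members. C2 now has four single bonds, to the methyl carbon, N6, N11 and C3, and C8 has four single bonds, to its hydrogen, C7, N1 and C5. The methyl group stays on C2 and the trifluoromethyl group stays on C5.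

No structure was relaxed in a solvent: each number there rests on single points at the gas-phase geometries and is set against the gas phase; energies are electronic, at B3LYP-D3(BJ)/def2-SVP, the barrier counted from the complex of the two partners; 0.5 kcal/mol or less counts as about the same. The calculation gives a barrier of 22.0 kcal/mol in the gas phase. With the conductor-like model, acetonitrile leaves the barrier unchanged to the tenth of a kcal/mol; toluene raises it by 0.1 kcal/mol: both count as about the same as in the gas phase. With SMD, acetonitrile raises the barrier by 0.5 kcal/mol; toluene raises it by 0.9 kcal/mol: the first counts as about the same as in the gas phase. The two continuum models part most for toluene: SMD gives a barrier 0.8 kcal/mol higher than the conductor-like model. The charges are IAO charges. The labelled atoms are, as drawn, the ring atoms C2, N6, C7, C8, N1 and N11 and the alkene carbons C3 and C5: C2-C3 and C8-C5 form, N11-N1 and N6-C7 rise to double bonds, and C2-N11, N1-C8, C3-C5, C2-N6 and C7-C8 drop to single bonds. Signs aside, the labelled atoms bear about as much charge at the transition state as at the reactant end of the path. In every 100 steps computed alike whose labelled atoms bear about as much charge, signs aside, at the transition state, acetonitrile in the conductor-like model lowers the barrier in 51, raises it in 16 and leaves it about the same in 33: this step belongs to the 33 with about the same barrier; in SMD acetonitrile leaves this step's barrier about the same.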